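Notes to self on the two ways these partners can join. Start with what sits on the reacting atoms. One partner is `C[C:4]#[N+:2][CH2-:1]`: C1 is a bare methylene end, drawn with the formal negative charge and two hydrogens, and it hangs on N2, drawn with the formal positive charge. On the far side of N2 stands C4, joined to N2 by a triple bond and carrying a methyl group. The other partner is `CC(C)/[CH:9]=[CH:6]\C`: C9 and C6 are the two carbons of the double bond, each with one hydrogen, C9 with an isopropyl group and C6 with a methyl group, the two groups drawn cis. The ends C1 and C4 can each meet either alkene carbon, and that gives the fork.

Path 2 is drawn as `C[C:4]#[N+:2][CH2-:1].CC(C)/[CH:9]=[CH:6]\C>>CC(C)[C@@H:9]1[C:4](C)=[N:2][CH2:1][C@@H:6]1C`. Here C4-C9 forms and C1-C6 forms. Path 1 is drawn as `C[C:4]#[N+:2][CH2-:1].CC(C)/[CH:9]=[CH:6]\C>>CC(C)[C@@H:9]1[CH2:1][N:2]=[C:4](C)[C@@H:6]1C`. Here C4-C6 forms and C1-C9 forms. On both paths the alkene double bond drops to a single bond, and the N2-C4 triple bond drops to a double bond. Either product is a five-membered ring holding one nitrogen. The two rings differ in where the isopropyl group stands: in path 2 on the ring atom next to C4, in path 1 on the ring atom next to C1.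

The forecaster reasoned that path 1 would pair the isopropyl end C9 with the unsubstituted C1 and the methyl end C6 with C4. It reasoned that path 2 would force C9 toward C4 and put the isopropyl group and the methyl group on C4 on adjacent atoms of the forming ring. The forecaster argued that this contact would make path 2 costlier at the transition state. The forecaster expected that path 1 would have the lower barrier.

The energies come in here: unless something else is named, an energy here is an electronic energy at ωB97M-V/def2-TZVP on geometries from B3LYP-D3(BJ)/def2-SVP in the gas phase and a barrier is counted from the separated molecules. On the two barriers, the blind forecast that path 1 would have the lower barrier does not hold: the barrier in electronic energy above the separated molecules at ωB97M-V/def2-TZVP//B3LYP-D3(BJ)/def2-SVP in the gas phase on path 1, 9.6 kcal/mol, and that on path 2, 10.0 kcal/mol, are about the same.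

Now to the saddle points, to see what each pairing looks like there. One convention for the bond work: bond orders are Wiberg bond orders in the IAO basis, at B3LYP-D3(BJ)/def2-SVP. Take the pairing of C4 with C9 and C1 with C6. C1-C6 at the transition state of path 2, 2.43 Å, is shorter than C4-C9, 2.49 Å. C4-C9 stands at 23% of its change in bond order at the transition state of path 2, and C1-C6 stands at 25% of its change in bond order.

Now the other pairing, C4 with C6 and C1 with C9. C1-C9 at the transition state of path 1, 2.55 Å, is longer than C4-C6, 2.38 Å. C4-C6 stands at 25% of its change in bond order at the transition state of path 1, and C1-C9 stands at 24% of its change in bond order.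

Back to the energies with both geometries in hand: the barrier in electronic energy above the separated molecules at ωB97M-V/def2-TZVP//B3LYP-D3(BJ)/def2-SVP in the gas phase of path 2 and that of path 1 lie 0.4 kcal/mol apart, which counts as about the same. Path 1 and path 2 lie too close to name a winner.

Next question: do the two new bonds of a path keep pace in bond order? C1-C6 and C4-C9 are about equally far along at the transition state of path 2, and C4-C6 and C1-C9 are about equally far along at the transition state of path 1. And where along the reaction do the saddle points stand? The transition state is early in both paths.

Then the products, the two five-membered rings as drawn. The reaction energy in electronic energy between the separate, relaxed molecules of the two sides at ωB97M-V/def2-TZVP//B3LYP-D3(BJ)/def2-SVP in the gas phase on path 2, -75.6 kcal/mol, is higher than that on path 1, -77.5 kcal/mol. Last, a check on the energies from the geometry calculation itself: the barrier in electronic energy above the separated molecules at B3LYP-D3(BJ)/def2-SVP in the gas phase on path 1, 6.8 kcal/mol, and that on path 2, 7.1 kcal/mol, are about the same.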